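The bonds to be made and broken, read from `Cl[C:4]([CH:3]=[C:2]=[O:9])=[O:5].C[C:7](CC(F)(F)F)=[O:6]>>C[C@@:7]1(CC(F)(F)F)[O:5][C:4](Cl)=[CH:3][C:2](=[O:9])[O:6]1`, are O5-C7 and C2-O6 as new links, and no pair of atoms comes apart. The step drawn here, read from left to right, is a [4+2] cycloaddition of an alpha-oxoketene with a carbonyl compound to a 1,3-dioxin-4-one. On the left stands `[O:9]=[C:2]=[CH:3][C:4](=[O:5])Cl`, an acid chloride whose carbonyl carbon C4 carries chlorine, a double bond to O5 and a link to C3. C3 bears one hydrogen and a double bond to C2, the central carbon of the ketene, and C2 is double-bonded to O9. Its partner, `C[C:7](=[O:6])CC(F)(F)F`, is a ketone: the carbonyl carbon C7, double-bonded to O6, carries a methyl group and a methylene group that ends in a trifluoromethyl group. On the right stands `C[C@:7]1(CC(F)(F)F)[O:6][C:2](=[O:9])[CH:3]=[C:4](Cl)[O:5]1`, one molecule with a six-membered ring of C7, O5, C4, C3, C2 and O6. O5-C4 drops to a single bond, as does C7-O6. C3-C2 also drops to a single bond, and C4-C3 rises to a double bond. In the ring, C4 bears chlorine on that double bond, and C2 bears O6 beside O9. C7 carries four different groups, the two ring oxygens among them, and is drawn with one defined configuration. All energies are electronic energies in the gas phase; the geometries come from B3LYP-D3(BJ)/def2-SVP and stay the same at both levels; by reaction energy is meant the difference between the separate, relaxed molecules of the two sides. This step's reaction energy is -11.7 kcal/mol at B3LYP/def2-SVP and -18.1 kcal/mol at B3LYP-D3(BJ)/def2-SVP: a shift of -6.4 kcal/mol. Within the class, over 473 counted steps, the same change of level shifts the reaction energy by -6.1 kcal/mol in the median, by -7.6 kcal/mol to -4.3 kcal/mol in eight of ten; this step is among those counted and lies inside that span. With a further step of this class in hand, take 6.1 kcal/mol off its reaction energy at B3LYP/def2-SVP to estimate the one at B3LYP-D3(BJ)/def2-SVP, with a margin of 1.8 kcal/mol (how far that span reaches from its median); what the margin covers is the shift's spread among the counted steps, not the error of either level. Worked on this step, -11.7 kcal/mol less 6.1 kcal/mol makes -17.8 kcal/mol; the calculation at B3LYP-D3(BJ)/def2-SVP has -18.1 kcal/mol; the two values lie 0.3 kcal/mol apart, inside the margin.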